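`CC=[C:9]=[O:6].C[C:8](F)=[C:4]=O`

A methyl group and a fluorine atom sit on C8, the substituted end of fluoro(methyl)ketene, `C[C:8](F)=[C:4]=O`. C8 is doubly bonded to C4, and C4 also bears a doubly bonded oxygen atom that carries no label. In methylketene, `CC=[C:9]=[O:6]`, C9 has two neighbours, O6 and a carbon bearing a methyl group and a hydrogen atom, and it is doubly bonded to each. The reacting atoms of the two molecules are thus C8 and C4 in the fluorinated partner, and C9 and O6 in the other. In the reaction `CC=[C:9]=[O:6].C[C:8](F)=[C:4]=O>>C/C=[C:9]1\[O:6][C:4](=O)[C@:8]1(C)F`, two bonds form: C8-C9 joins the substituted carbon of fluoro(methyl)ketene to the central carbon of methylketene, and C4-O6 joins the central carbon of fluoro(methyl)ketene to the oxygen atom of methylketene. C8-C4 drops to a single bond, and C9-O6 drops to a single bond. The product, `C/C=[C:9]1\[O:6][C:4](=O)[C@:8]1(C)F`, contains a four-membered ring. Read around this ring, the atoms are C9, O6, C4 and C8, and C8 closes the ring back to C9. O6 is now the ring oxygen between C9 and C4. C4 keeps its doubly bonded oxygen atom, and with O6 this makes the ring a cyclic ester. C8 now has four neighbours: C4, C9, the carbon of its methyl group and the fluorine atom. Both of these substituents stay on C8, and no bond to either of them changes. The carbon that bears the methyl group and the hydrogen atom of methylketene remains doubly bonded to C9, and this double bond now lies outside the ring as an ethylidene group.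

A card of this reaction's class is counted over 44 reactions that we have computed ourselves, each with a path that joins its two ends; each is, as drawn, a [2+2] cycloaddition of two ketenes to a 4-alkylidene beta-lactone (the diketene type); all of them pair ketene or a monosubstituted ketene with a disubstituted ketene, and have 8 to 10 non-hydrogen atoms in all. The level is ωB97M-V/def2-TZVP//B3LYP-D3(BJ)/def2-SVP in the gas phase, the energies are electronic, and a barrier counts from the separated molecules. From 9.5 kcal/mol to 20.2 kcal/mol run the middle eight tenths of the card's barriers; the median of all is 15.7 kcal/mol. As an estimate for a member left out, the median of the others has a mean absolute error of 3.5 kcal/mol; for 43% of the members it lies within two kcal/mol. The card's estimate for this reaction, made without it, comes to 15.9 kcal/mol. The calculation gives a barrier of 14.0 kcal/mol. Against the card's middle eight tenths this barrier lies inside the span. The estimate missed by 1.9 kcal/mol, too high; that is smaller than the card's mean error of 3.5 kcal/mol. At the saddle point, C8-C9: between 1.63 Å and 2.05 Å in eight of ten of the card's reactions, 1.92 Å by the card's estimate, 1.80 Å in the calculation; C4-O6: between 2.18 Å and 2.51 Å in eight of ten of the card's reactions, 2.42 Å by the card's estimate, 2.75 Å in the calculation. The saddle point is early, judged by how far the bond changes have come.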